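In the reactant of `CC[C:7]#[N+:5][CH-:8]/[C:3](C)=[N:4]/c1ccc(Br)cc1>>CC[c:7]1[n:5][cH:8][c:3](C)[n:4]1-c1ccc(Br)cc1`, an ethyl group sits on C7, and C7 is joined to N5 by a triple bond. N5 bears the formal positive charge and is bonded to C8, a carbon with one hydrogen and the formal negative charge. C8 is bonded to C3, which bears a methyl group and is joined to N4 by a double bond. N4 in turn bears the bromophenyl group. The atoms thus form an open chain running from C7 through N5, C8 and C3 to N4, with the ethyl group at one end and the aryl group at the other. The new bond C7-N4 forms between the two ends of this chain. C7-N5 drops to a double bond, C3-N4 drops to a single bond, and C8-C3 rises to a double bond. The drawn product has a ring of five atoms and carries no formal charge. As drawn, from left to right, this step is a ring closure of a C-imidoyl nitrile ylide to an imidazole.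

The saddle point and the minima on both sides were optimised at B3LYP-D3(BJ)/def2-SVP in the gas phase, and each other level is a single point on those geometries. How high is the barrier to this closure, and how far does the number differ from level to level? The level is B3LYP-D3(BJ)/def2-SVP in the gas phase, the energies are given in electronic energy and a barrier is counted from the minimum at the reactant end of the path, unless something else is named. At the level of the geometries, the calculation gives a barrier of 1.1 kcal/mol above the minimum at the reactant end of the path, in electronic energy at B3LYP-D3(BJ)/def2-SVP in the gas phase. The first single point comes to a barrier of 1.9 kcal/mol above the minimum at the reactant end of the path, in electronic energy at M06-2X/def2-TZVP//B3LYP-D3(BJ)/def2-SVP in the gas phase. The second single point comes to a barrier of 1.0 kcal/mol above the minimum at the reactant end of the path, in electronic energy at ωB97X-D/def2-SVP//B3LYP-D3(BJ)/def2-SVP in the gas phase.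

What separates the two ends of the path? The closure has a -54.9 kcal/mol reaction energy between the minima at the two ends of the path, in electronic energy at B3LYP-D3(BJ)/def2-SVP in the gas phase. The first single point yields a -59.7 kcal/mol reaction energy between the minima at the two ends of the path, in electronic energy at M06-2X/def2-TZVP//B3LYP-D3(BJ)/def2-SVP in the gas phase. The second yields a -63.7 kcal/mol reaction energy between the minima at the two ends of the path, in electronic energy at ωB97X-D/def2-SVP//B3LYP-D3(BJ)/def2-SVP in the gas phase.

How large is each shift of the barrier, measured against the level of the geometries? For the first single point, from B3LYP-D3(BJ)/def2-SVP to M06-2X/def2-TZVP//B3LYP-D3(BJ)/def2-SVP the barrier, counted from the minimum at the reactant end of the path, moves by 0.8 kcal/mol: the two values count as about the same; both barriers are in electronic energy in the gas phase. For the second, from B3LYP-D3(BJ)/def2-SVP to ωB97X-D/def2-SVP//B3LYP-D3(BJ)/def2-SVP the barrier, counted from the minimum at the reactant end of the path, moves by 0.1 kcal/mol: the two values count as about the same; both barriers are in electronic energy in the gas phase.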